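What barrier does the step from `CC=O` and `NCCN` to `[CH-]=[NH2+]` and `CC(O)CN` have at each level of theory applied to its saddle point?

In `C[CH:2]=[O:7]` the carbonyl carbon C2 carries a methyl group and a hydrogen and is double-bonded to O7. In `N[CH2:6][CH2:5][NH2:9]` C5 carries the amino nitrogen N9 and the hydrogen H5, and its neighbour C6 carries the second amino group. Comparing the two sides of the step, C6-C2 and H5-O7 form, while C5-H5 and C5-C6 break. C2-O7 drops to a single bond and C5-N9 rises to a double bond. C5 and N9 leave as `[CH-:5]=[NH2+:9]`, drawn with a positive formal charge on N9 and a negative one on C5. At the saddle point five of the six named atoms form a ring, and a bond that changes lies outside it.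

The saddle point and the minima on both sides were optimised at B3LYP-D3(BJ)/def2-SVP; every other level here is a single point on those geometries. How high is the barrier at the geometry's own level, and what is the reaction energy? What do the other levels give for these two quantities?

Throughout, energies are given in electronic energy at B3LYP-D3(BJ)/def2-SVP in the gas phase, unless something else is named, and a barrier is counted from the separated molecules. The calculation finds a 76.9 kcal/mol barrier in electronic energy above the separated molecules at B3LYP-D3(BJ)/def2-SVP in the gas phase. For the two sides it yields a reaction energy of 43.0 kcal/mol in electronic energy between the separate, relaxed molecules of the two sides at B3LYP-D3(BJ)/def2-SVP in the gas phase. The dispersion term is a part of the geometry's own level. At B3LYP-D3(BJ)/def2-SVP, in electronic energy, the D3(BJ) dispersion term lowers the barrier, counted from the separated molecules, by 5.1 kcal/mol.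

The next level leaves the dispersion term off. On the same geometries it gives an 82.0 kcal/mol barrier in electronic energy above the separated molecules at B3LYP/def2-SVP//B3LYP-D3(BJ)/def2-SVP in the gas phase. The same single point returns a reaction energy of 43.6 kcal/mol in electronic energy between the separate, relaxed molecules of the two sides at B3LYP/def2-SVP//B3LYP-D3(BJ)/def2-SVP in the gas phase.

Then comes a different functional with a different basis set. This single point delivers an 82.6 kcal/mol barrier in electronic energy above the separated molecules at M06-2X/def2-TZVP//B3LYP-D3(BJ)/def2-SVP in the gas phase. Its counterpart for the two sides is a reaction energy of 40.8 kcal/mol in electronic energy between the separate, relaxed molecules of the two sides at M06-2X/def2-TZVP//B3LYP-D3(BJ)/def2-SVP in the gas phase. How far does this barrier stand from the one at the geometry's own level? Going from B3LYP-D3(BJ)/def2-SVP to M06-2X/def2-TZVP//B3LYP-D3(BJ)/def2-SVP, in electronic energy in the gas phase, raises the barrier, counted from the separated molecules, by 5.7 kcal/mol.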